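I start with what is drawn. The reactant is `C/[C:8](N)=[N:4]\[C:1](C)=[CH:3]\C`. C8 carries a methyl group and an amino group and is doubly bonded to N4. N4 is singly bonded to C1. C1 carries a methyl group and is doubly bonded to C3. C3 carries a methyl group and one hydrogen. Four atoms in a row, with two double bonds and a single bond in the middle.

The product is `C[C:8]1(N)[N:4]=[C:1](C)[CH:3]1C`. The two ends of the chain are now joined, so a ring of four atoms has closed. C8-C3 forms. C1-C3 drops to a single bond. C1-N4 rises to a double bond. C8-N4 drops to a single bond. Nothing breaks. I commit to that list and move on.

What would one expect from the structures alone? The forecaster reasoned that only a single bond forms while the electrons shift around the chain in one sweep, so the path should run in one stage. It reasoned that the small ring is costly and that the open chain gives up its conjugation, so the closure should be uphill. The forecaster concluded that an uphill step should have a late transition state. It thought that the amino group on C8 would stabilise the open form above the ring, which should raise the barrier. The forecaster judged that the methyl groups would add a further cost, and it expected the ease of twisting about the carbon-nitrogen double bond to give some of it back. On balance it expected a high barrier.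

Now I walk the path. I need conventions: the level is B3LYP-D3(BJ)/def2-SVP in the gas phase and the energies are given in electronic energy, unless something else is named; a barrier is counted from the minimum at the reactant end of the path. Also, bond orders are Wiberg bond orders in the IAO basis and charges are IAO charges.

I watch the gap between the chain ends, where the new bond must appear. Where is the top, and how do C8 and C3 stand there? The calculation gives that at 52% of the stretch of the path in which the bonds change the electronic energy at B3LYP-D3(BJ)/def2-SVP in the gas phase is 37.2 kcal/mol above the minimum at the reactant end of the path, with C8-C3 at 2.10 Å (bond order 0.48). For the location of the saddle point, the transition state lies at 52% of the stretch of the path in which the bonds change. On its position: the blind forecast that the transition state would be late does not hold: judged by how far the bond changes have come, the transition state is central.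

How high is the climb? The calculation gives a barrier of 37.2 kcal/mol in electronic energy above the minimum at the reactant end of the path at B3LYP-D3(BJ)/def2-SVP in the gas phase. Beside it stands a barrier of 35.8 kcal/mol in electronic energy above the minimum at the reactant end of the path at ωB97M-V/def2-TZVP//B3LYP-D3(BJ)/def2-SVP in the gas phase. On the height: the blind forecast of 42.0 kcal/mol for the barrier in electronic energy above the minimum at the reactant end of the path at B3LYP-D3(BJ)/def2-SVP in the gas phase came out 4.8 kcal/mol too high.

Next I go to the product end of the stretch. I look at the same pair of atoms once the ring is all but drawn. The calculation gives that at 98% of the stretch of the path in which the bonds change the electronic energy at B3LYP-D3(BJ)/def2-SVP in the gas phase is 21.9 kcal/mol above the minimum at the reactant end of the path, with C8-C3 at 1.65 Å (bond order 0.89).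

One question is left. Do the changes come in a single sweep, or with a pause on the way? On the shape of the path: the blind forecast that the path would run in one stage holds: along the path the bonds change in one stage.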